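Three bonds have to be made or broken in `C[Se@:1](=[O:5])[C@:7](C)(Cc1cccnc1)[CH3:3]>>C[Se:1][OH:5].C[C:7](Cc1cccnc1)=[CH2:3]`: H3-O5 forms, H3-C3 breaks and C7-Se1 breaks. As drawn, from left to right, this step is a selenoxide syn elimination. The reactant, `C[Se@](=O)C(C)(C)Cc1cccnc1`, carries three groups on Se1: a methyl group, O5 through a drawn double bond, and C7. C7 in turn bears a methyl group, the methyl carbon C3 that holds H3, and a methylene group leading to a pyridine ring, attached at the ring carbon next but one to the nitrogen. As drawn, the chain of atoms between O5 and H3 runs through Se1, C7 and C3. One product is `C[Se:1][OH:5]`, in which Se1 bears its methyl group and a singly bonded O5, and O5 bears the former H3. The other is the alkene `[CH2:3]=[C:7](C)Cc1cccnc1`, in which C3-C7 rises to a double bond, with C3 as a methylene end and C7 bearing the methyl group and the methylene group of the pyridine side chain. Every barrier here is an electronic energy at B3LYP-D3(BJ)/def2-SVP; the geometries are those optimised in the gas phase, and a solvent model enters by single-point energies on them; every barrier is taken from the reactant at its lowest located minimum. This step's barrier stands at 19.6 kcal/mol in the gas phase and at 20.6 kcal/mol in a conductor-like polarizable continuum model of acetonitrile, a shift of +1.0 kcal/mol with the change of medium. Looking at all 134 counted steps of this class, a median shift of +2.1 kcal/mol is found, and a span of +0.8 kcal/mol to +3.0 kcal/mol for eight of ten; this step, itself counted, lies within that span. With a further step of the class in view, add 2.1 kcal/mol to its barrier in the gas phase to estimate the one in the conductor-like model of acetonitrile, in most cases within 1.3 kcal/mol, the span's greatest distance from the median; that margin is on the change of medium alone; the margin of this class is larger than half of its median shift (1.3 kcal/mol against 2.1 kcal/mol): in eight of ten counted steps the barrier shifts the same way, by +0.8 kcal/mol at one end and +3.0 kcal/mol at the other. For the step at hand, 19.6 kcal/mol plus 2.1 kcal/mol gives 21.7 kcal/mol, and the calculation in the conductor-like model of acetonitrile has 20.6 kcal/mol; the two lie 1.1 kcal/mol apart, inside the margin; with nothing added the gap would be 1.0 kcal/mol: on this step the rule does worse than leaving the barrier as it is.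

How often such an estimate holds was counted on some computed cases of the class; for further cases it may hold less often.

On the same geometries the more reliable ωB97M-V/def2-TZVP gives this step a gas-phase barrier of 27.8 kcal/mol.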